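The forecaster saw the two drawn structures, the list of bonds that change, the method and the medium, and nothing that the calculation produced. The reactant is `[H]/N=C(N)\C(N)=N\OC`, and with its reacting atoms labelled it reads `[H]/N=[C:9](N)\[C:8](N)=[N:5]\OC`. C9 is a carbon bearing an imino nitrogen and an amino group. It is joined to C8, which bears an amino group of its own and a double bond to N5. N5 carries the methoxy group. In the product, `[H]/N=[C:9](/N)[N:5](OC)[C-:8]=[NH2+]`, C9 is attached to N5. The methoxy group is still on N5, and C8 is drawn with a negative formal charge beside a positively charged nitrogen. Two bonds change. C9-N5 forms. C8-C9 breaks. C8 and N5 are bonded in both structures, so the three reacting atoms make a ring of three atoms at the transition state, with C9 bridging the other two.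

From these structures the forecaster reasoned that nothing leaves the molecule, so that the electron pair of the breaking bond should end on C8. It thought that C8 would become a carbene-like carbon, which it mistakenly took to be supported only by its amino neighbour, although in the product N5 also has a lone pair to share with C8. The forecaster judged the methoxy group a poor leaving group, and it expected no help from cleavage of the nitrogen-oxygen bond. The two nitrogen atoms on C9 were thought to let the migrating carbon spread the positive character that it should acquire while bridging. A shift that creates such a centre without a departing group should, in the forecaster's view, be among the costly rearrangements, and the barrier was guessed accordingly. The forecaster assumed that the product would lie high above the reactant, and it inferred that the transition state should be late. The breaking bond was therefore expected to be stretched a long way beyond its single-bond length. The forming bond was expected to be somewhat the shorter of the two.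

The geometry comes before the energies. On the course of the rearrangement, the path runs in one stage. The migrating carbon starts from C8-C9 at 1.50 Å at the reactant end of the path. At the saddle point the calculation gives C8-C9 at 1.78 Å at the transition state. On this length: the forecast of 1.98 Å for C8-C9 came out 0.20 Å too long. For the other side of the three-membered ring the calculation gives C9-N5 at 1.71 Å. On this length: the forecast of 1.82 Å for C9-N5 came out 0.11 Å too long, which counts as a hit. Once the shift is complete, the calculation finds C9-N5 at 1.44 Å at the product end of the path.

Lengths are one yardstick of the saddle point, and the electronic analysis is another. In what follows, by bond order is meant the Wiberg bond order in the IAO basis, by charge the IAO charge, at B3LYP-D3(BJ)/def2-SVP. The calculation gives C9-N5 with a bond order of 0.54 at the transition state and C8-C9 with a bond order of 0.48. Set against the product values, C9-N5 has covered 55% of the way to its product bond order, and C8-C9 has covered 51% of the way to its product bond order. As an average, the two forming and breaking bonds have made 53% of their change in bond order on average. On the position of the saddle point along the path: the blind forecast that the transition state would be late does not hold: the saddle point is central.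

The charges on the ring atoms can be followed in the same way. For the carbon that keeps the electron pair, the calculation gives a charge of 0.20 e on C8 at the reactant end of the path and a charge of 0.00 e on C8 at the transition state. For the migrating carbon it gives a charge of 0.25 e on C9 at the reactant end of the path and a charge of 0.34 e on C9 at the transition state. For the nitrogen that receives it, the values are a charge of -0.21 e on N5 at the reactant end of the path and a charge of -0.11 e on N5 at the transition state.

What remains is the energy of the shift. Throughout, energies are given in electronic energy at ωB97M-V/def2-TZVP//B3LYP-D3(BJ)/def2-SVP in the gas phase, unless something else is named, and a barrier is counted from the minimum at the reactant end of the path. Between reactant and product the calculation gives a reaction energy in electronic energy between the minima at the two ends of the path at ωB97M-V/def2-TZVP//B3LYP-D3(BJ)/def2-SVP in the gas phase that comes to 26.0 kcal/mol. For the climb to the saddle point, the geometry method itself gives a barrier in electronic energy above the minimum at the reactant end of the path at B3LYP-D3(BJ)/def2-SVP in the gas phase that comes to 64.9 kcal/mol. A second functional on the same geometries gives a barrier in electronic energy above the minimum at the reactant end of the path at M06-2X/def2-TZVP//B3LYP-D3(BJ)/def2-SVP in the gas phase that comes to 64.1 kcal/mol. The third treatment gives a barrier in electronic energy above the minimum at the reactant end of the path at ωB97M-V/def2-TZVP//B3LYP-D3(BJ)/def2-SVP in the gas phase that comes to 64.1 kcal/mol. On the barrier: the blind forecast of 58.0 kcal/mol for the barrier in electronic energy above the minimum at the reactant end of the path at ωB97M-V/def2-TZVP//B3LYP-D3(BJ)/def2-SVP in the gas phase came out 6.1 kcal/mol too low.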